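`CCOC(=O)[CH2:1]/[CH:11]=[CH:3]\[CH:7]=[CH:5]/[CH:4]=[CH2:8]>>CCOC(=O)/[CH:1]=[CH:11]/[CH:3]=[CH:7]\[CH:5]=[CH:4]/[CH3:8]`

`NC(=O)[CH2:1]/[CH:11]=[CH:3]\[CH:7]=[CH:5]/[CH:4]=[CH2:8]>>NC(=O)/[CH:1]=[CH:11]/[CH:3]=[CH:7]\[CH:5]=[CH:4]/[CH3:8]`

Read from left to right, both reactions drawn here are of one class: each is a [1,7]-sigmatropic hydrogen shift.

The ethoxycarbonyl member and the carbamoyl member share one unbranched chain of seven carbon atoms, running C1, C11, C3, C7, C5, C4, C8. Each chain holds three double bonds in a row, C11-C3, C7-C5 and C4-C8, so each reactant is an open-chain conjugated triene. At one end of the chain stands C8, a terminal methylene carbon; at the other stands C1, a saturated methylene carbon that holds H1. In both reactions the H1-C8 bond forms and the H1-C1 bond breaks. C1-C11, C3-C7 and C5-C4 each rise to a double bond, while C11-C3, C7-C5 and C4-C8 each drop to a single bond. The one group that is changed sits directly on C1, an atom that gives up its bond to H1. In the ethoxycarbonyl member this group is an ethyl ester; in the carbamoyl member it is a primary amide. Each is joined to C1 through its carbonyl carbon. Each product is again a conjugated triene, now with C8 as a methyl end and with C1 doubly bonded to C11 and conjugated with the carbonyl group.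

Two barriers that lie 1.0 kcal/mol or less apart count as too close to call; both levels use one set of geometries, optimised at B3LYP-D3(BJ)/def2-SVP; all barriers here are electronic energies in the gas phase; either member's barrier starts from the reactant at its lowest located minimum.

At B3LYP/def2-SVP one finds a barrier of 19.3 kcal/mol for the ethoxycarbonyl member and of 20.9 kcal/mol for the carbamoyl member, a gap of 1.6 kcal/mol with the ethoxycarbonyl member as the lower.

The barriers at B3LYP-D3(BJ)/def2-SVP are 17.5 kcal/mol for the ethoxycarbonyl member and 18.9 kcal/mol for the carbamoyl member; between the two lies a gap of 1.4 kcal/mol, the ethoxycarbonyl member being the lower.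

From B3LYP/def2-SVP to B3LYP-D3(BJ)/def2-SVP the ethoxycarbonyl member's barrier moves by -1.8 kcal/mol and the carbamoyl member's by -2.0 kcal/mol; with its sign, as the carbamoyl member's barrier less the ethoxycarbonyl member's, the gap reads +1.6 kcal/mol and then +1.4 kcal/mol: a move of 0.2 kcal/mol.

Taking the counted pairs of the class together, 164 pairs of 66 reactions, a single barrier moves by a median of 2.3 kcal/mol, the gap of a pair by a median of 0.3 kcal/mol, signs left aside; eight of ten gaps stay within 0.5 kcal/mol; of the 94 pairs whose gap is called at B3LYP/def2-SVP, the order at B3LYP-D3(BJ)/def2-SVP is the same in 88, the reverse in 1 and too close to call in 5; the count takes in this pair too.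

With a further pair of the class in view, take the gap at B3LYP/def2-SVP as the estimate of the gap at B3LYP-D3(BJ)/def2-SVP, usually to within 0.5 kcal/mol; a barrier by itself moves by 2.3 kcal/mol in the median, at least twice as far as a gap (0.3 kcal/mol); the 0.5 kcal/mol comes from the spread of the gaps' moves and says nothing of the error of either level.

Here the gap moves by 0.2 kcal/mol, which is within the allowance of 0.5 kcal/mol; the ethoxycarbonyl member has the lower barrier at B3LYP/def2-SVP and at B3LYP-D3(BJ)/def2-SVP alike: the order holds.

How often such an estimate holds was counted on some computed cases of the class; for further cases it may hold less often.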